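In the step `C/[N:3]=[C:1](C)/[C:6](C)=[C:8](/C)N>>C[N:3]1[C:8](C)(N)[C:6](C)=[C:1]1C`, which bonds change between the labelled atoms, and what barrier does the step have in two kinds of calculation on one set of geometries? Each of the four reacting atoms carries a methyl group as drawn: N3, C1, C6 and C8 have one apiece. C8 carries an amino group as well, and the nitrogen of that group stands outside the bonds that change. C1 lies next to N3 and C6, and C6 lies next to C1 and C8. The step runs within this single molecule. What is called its class here: steps of two public data sets, computed anew, whose bonds form, break and change in order between the same elements and in the same pattern as this one's.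

The reactant is an open chain of N3, C1, C6 and C8 with two double bonds as drawn, C1-N3 and C6-C8, joined through the single bond C1-C6. N3 is the nitrogen of an imine, with two neighbours: its methyl carbon and C1. C1 has three neighbours: N3, C6 and its methyl carbon. C6 has three as well: C1, C8 and its methyl carbon. C8, at the other end of the chain, also has three: C6, its methyl carbon and the amino nitrogen, and this end of the molecule is an enamine. The molecule carries no formal charge, and the product is made of the same atoms. The two ends of the chain become joined: the new bond C8-N3 forms. C6-C8 drops to a single bond, C1-C6 rises to a double bond, and C1-N3 drops to a single bond. No bond breaks in this step, and every hydrogen stays on the atom that bears it as drawn. At the saddle point the reacting atoms form a ring of four atoms. What is new in the product is a four-membered ring of N3, C1, C6 and C8; N3 now bears three carbons, and C8 is bonded to four atoms: N3, C6, its methyl carbon and the amino nitrogen.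

Gas phase, electronic energies, barriers from the minimum at the reactant end of the path; the geometries come from B3LYP-D3(BJ)/def2-SVP. This step's barrier is 43.7 kcal/mol at B3LYP/def2-SVP and 43.5 kcal/mol at B3LYP-D3(BJ)/def2-SVP: it moves by -0.2 kcal/mol. Eight of ten of the 261 steps of its class computed alike show a move between -0.7 kcal/mol and +0.4 kcal/mol, with a median of -0.1 kcal/mol: this step lies inside that span. The class's median move, -0.1 kcal/mol, is small: what counts on a next step of this class computed alike is the allowance: the barrier at B3LYP/def2-SVP with the median added came within 0.6 kcal/mol of the barrier at B3LYP-D3(BJ)/def2-SVP in eight of ten or more of these steps. This step's own sum, 43.6 kcal/mol, misses its barrier at B3LYP-D3(BJ)/def2-SVP by 0.1 kcal/mol: within the allowance; taken as it is, the barrier at B3LYP/def2-SVP misses that at B3LYP-D3(BJ)/def2-SVP by 0.2 kcal/mol; this step is one of the 261 steps counted.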